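`C/[N:5]=[C:4](C)/[CH:8]=[C:7](/C)[O:1][C:2](=O)c1ccoc1>>C[N:5](/[C:4](C)=[CH:8]\[C:7](C)=[O:1])[C:2](=O)c1ccoc1`

`C/[N:5]=[C:4](C)/[CH:8]=[C:7](/C)[O:1][C:2](=O)C1CC1>>C[N:5](/[C:4](C)=[CH:8]\[C:7](C)=[O:1])[C:2](=O)C1CC1`

The two reactions drawn here belong to one class: read from left to right, each is a 1,5-shift of an acyl group from oxygen to nitrogen.

One group separates the two structures: the 3-furyl member carries a 3-furyl ring on the acyl carbon C2, and the cyclopropyl member carries a cyclopropyl ring on that same atom. The furan ring has five atoms, four carbons and one oxygen, and is joined to C2 through a ring carbon that is not bonded to the ring oxygen. The cyclopropane ring has three carbons, one of them joined to C2. Apart from that group, both reactants are the same open chain. N5 bears a methyl group and is double-bonded to C4; C4 bears a methyl group and is joined to C8, a carbon with one hydrogen; C8 is double-bonded to C7; C7 bears a methyl group and O1; O1 is the ester oxygen bonded to C2, which also carries its carbonyl oxygen. Each reactant holds an imine and an enol ester in one chain. In both members N5-C2 forms and O1-C2 breaks, so the changed group stands directly on the atom at which both of these bonds change. C4-C8 rises to a double bond, C7-O1 rises to a double bond, N5-C4 drops to a single bond and C8-C7 drops to a single bond. Each product is a tertiary amide: N5 carries its methyl group, the acyl group and C4, and C7 is a ketone carbon bearing its methyl group.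

Both kinds of energy rest on the geometries computed at B3LYP-D3(BJ)/def2-SVP, and the harmonic frequencies are computed there too; the numbers compared are barriers at B3LYP-D3(BJ)/def2-SVP in the gas phase; both members' barriers are counted from the reactant at its lowest located minimum; which barrier is the lower is said only for gaps over 1.0 kcal/mol; a free energy here means 298.15 K and an ideal gas at 1 atm for every molecule. The 3-furyl member comes to a barrier of 6.8 kcal/mol in electronic energy, the cyclopropyl member to one of 5.8 kcal/mol; with 1.0 kcal/mol between the two, the barriers are too close to call. The barriers in free energy are 8.4 kcal/mol for the 3-furyl member and 7.3 kcal/mol for the cyclopropyl member; the gap is 1.1 kcal/mol, and the lower barrier is the cyclopropyl member's. The change from electronic energy to free energy moves the 3-furyl member's barrier by +1.6 kcal/mol and the cyclopropyl member's by +1.5 kcal/mol; the cyclopropyl member's barrier less the 3-furyl member's makes a gap of -1.0 kcal/mol before the change and of -1.1 kcal/mol after, a move of 0.1 kcal/mol. For the 171 pairs counted in this class, which 150 reactions make up, the sizes of the moves have these medians: 2.2 kcal/mol for a barrier, 0.4 kcal/mol for a gap; for eight of ten gaps the move is 1.0 kcal/mol or less; taken over the 103 pairs whose gap is called in electronic energy: the same order in free energy in 92, the other order in none, too close to call in 11; this pair is one of those counted. If a further pair of this class is in question, the gap in electronic energy carries over to free energy as it is, within 1.0 kcal/mol in eight cases of ten; the barriers themselves move at least twice as far: 2.2 kcal/mol in the median against 0.4 kcal/mol; none of these numbers says how accurate the harmonic treatment is. Worked on this pair: a move of 0.1 kcal/mol, within the allowance of 1.0 kcal/mol; the order of the two is too close to call in electronic energy and called in free energy, with the cyclopropyl member the lower.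

How often such an estimate holds was counted on some computed cases of the class; for further cases it may hold less often.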